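Bonds to make and break, read straight off `Fc1ccccc1[C:7]([CH:8]=[CH2:4])=[N+:9]=[N-:2]>>Fc1ccccc1[C:7]1=[CH:8][CH2:4][N:2]=[N:9]1`: C4-N2 forms, C4-C8 and C7-N9 drop to single bonds, C8-C7 rises to a double bond. One bond forms and none breaks. Note to self: N9-N2 is drawn double on both sides, and it stays on my list of bonds to watch.

Starting material is a vinyl diazo compound. C7 carries the fluorinated aryl ring, the vinyl group through C8 and the diazo group through N9. N9 bears the formal plus and N2 the formal minus. Read along the atoms and there is a chain of five: C4, C8, C7, N9, N2. C4 is the methylene end of the vinyl group and N2 is the outer nitrogen of the diazo group, so they are the two ends of that chain, and joining them closes a ring of five.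

Now the product as drawn. The ring runs C7, C8, C4, N2, N9 and back to C7. C8-C7 is its carbon double bond, N9-N2 its nitrogen double bond, and C4 is a methylene carbon between C8 and N2. No formal charges are left.

Bookkeeping: the same atoms stand on both sides, so this is an isomerisation. Both nitrogens stay in the molecule, C4 keeps its two hydrogens and C8 its one. C7 keeps its three neighbours and N9 its two. The one new pair of neighbours is C4 and N2.

How high is the saddle point on the way from the open chain to the ring?

Energies are electronic, at B3LYP-D3(BJ)/def2-SVP; the barrier is counted from the minimum at the reactant end of the path; each number in a solvent rests on single points at the gas-phase geometries and is set against the gas phase; 0.5 kcal/mol or less counts as about the same.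

The step in question takes the open chain to the ring through one saddle point.

For this step the calculation finds a barrier of 22.2 kcal/mol in the gas phase.

In the conductor-like model acetonitrile leaves the barrier unchanged to the tenth of a kcal/mol and toluene leaves it unchanged to the tenth of a kcal/mol: both count as about the same as in the gas phase.

The aryl ring and its fluorine stand outside the chain of five.

In SMD acetonitrile lowers the barrier by 0.5 kcal/mol and toluene lowers it by 0.5 kcal/mol: both count as about the same as in the gas phase.

The conductor-like model and SMD lie within 0.5 kcal/mol of each other in the barrier, for each solvent.

The charges are IAO charges.

The labelled atoms are the five of the chain, C4, C8, C7, N9 and N2, and at them C4-N2 forms, C4-C8 and C7-N9 drop to single bonds, C8-C7 rises to a double bond and N9-N2 stays drawn double.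

At the transition state the labelled atoms bear 0.25 e less charge, signs aside, than at the reactant end of the path.

Take 100 steps computed alike whose labelled atoms bear over 0.10 e less charge, signs aside, at the transition state: acetonitrile in the conductor-like model lowers the barrier in 30 of them, leaves it about the same in 35 and raises it in 35; this step is among the 35 with about the same barrier; in SMD acetonitrile leaves this step's barrier about the same.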